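The bonds to be made in `c1ccc([C:2]#[N+:7][S-:1])cc1.C[C:9]#[C:4]C(F)(F)F>>C[c:9]1[c:2](-c2ccccc2)[n:7][s:1][c:4]1C(F)(F)F` are C2-C9 and S1-C4. The step drawn here, read from left to right, is a 1,3-dipolar cycloaddition of a nitrile sulfide to an alkyne.

In the nitrile sulfide `[S-:1][N+:7]#[C:2]c1ccccc1`, C2 carries the phenyl ring and a triple bond to N7, and N7 carries S1. The positive formal charge stands on N7 and the negative one on S1. The three atoms C2, N7 and S1 form a chain, and C2 and S1 are its two ends. In the alkyne `C[C:9]#[C:4]C(F)(F)F`, C9 and C4 are joined by a triple bond. C9 bears the methyl group and C4 bears the trifluoromethyl group.

The product `C[c:9]1[c:2](-c2ccccc2)[n:7][s:1][c:4]1C(F)(F)F` holds a five-membered ring. Going round it, the atoms are C9, C2, N7, S1 and C4, so C2 is bonded to the carbon with the methyl group and S1 to the carbon with the trifluoromethyl group. The phenyl ring stays on C2, and S1 stays bonded to N7. No bond is drawn as breaking. C2-N7 is drawn triple in the nitrile sulfide and C9-C4 is drawn triple in the alkyne, and both are ring bonds in the product, joining the same atoms as they did in the reactants.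

The path itself comes next. What follows is electronic energy at B3LYP-D3(BJ)/def2-SVP in the gas phase, with each barrier counted from the complex of the two partners, wherever nothing else is named. Bond orders are Wiberg bond orders in the IAO basis.

What are the distances C2-C9 and S1-C4 on the way up the climb, and what bond orders go with them? The point at 26% of the stretch of the path in which the bonds change has an electronic energy at B3LYP-D3(BJ)/def2-SVP in the gas phase of 14.7 kcal/mol above the complex of the two partners, with 2.41 Å for C2-C9 (bond order 0.19), 2.61 Å for S1-C4 (0.23).

Where does the transition state lie? The transition state is reached at 27% of the stretch of the path in which the bonds change. Early or late is judged here by the bond orders: on average the two forming bonds have come 19% of their way at the transition state (early under 40%, late over 60%), which makes it early; the place on the way, in per cent of the stretch, is a second measure.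

How high is the barrier at that transition state? The calculation finds a barrier that comes to 14.8 kcal/mol in electronic energy above the complex of the two partners at B3LYP-D3(BJ)/def2-SVP in the gas phase. Beside it stands a barrier that comes to 15.5 kcal/mol in electronic energy above the complex of the two partners at ωB97M-V/def2-TZVP//B3LYP-D3(BJ)/def2-SVP in the gas phase.

Along the path the bonds change in one stage. Past the barrier, the atoms to look at are again C2 and C9, and S1 and C4.

What lengths and bond orders do C2-C9 and S1-C4 show toward the close of that stretch? The point at 98% of the stretch of the path in which the bonds change has an electronic energy at B3LYP-D3(BJ)/def2-SVP in the gas phase of 53.7 kcal/mol below the complex of the two partners, with 1.48 Å for C2-C9 (bond order 1.16), 1.86 Å for S1-C4 (1.08).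

The point at 98% of that stretch is not the path's end: its energy stands 16.9 kcal/mol above the minimum at the product end of the path. The calculation gives a -70.6 kcal/mol reaction energy in electronic energy between the minima at the two ends of the path at B3LYP-D3(BJ)/def2-SVP in the gas phase. With the geometries unchanged, a better level, ωB97M-V/def2-TZVP, gives this step a reaction energy of -80.6 kcal/mol.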